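In `Cl[c:2]1o[cH:9][cH:5][cH:7]1.C1COC([CH:1]=[O:6])O1>>Cl[C@@:2]12O[C@@H:9]([CH:5]=[CH:7]1)[C@@H:1](C1OCCO1)[O:6]2` two bonds have to be made, C9-C1 and C2-O6, and no connection between atoms is severed. As drawn, from left to right, this step is a hetero-Diels-Alder reaction of a diene with a heterodienophile.

On the left stands a five-membered furan ring. C2 carries the chlorine and is bonded to the ring oxygen; C9, on the other side of that oxygen, carries a hydrogen. The double bonds of this ring are drawn as C7-C2 and C9-C5. The partner is an aldehyde: C1 carries a hydrogen and a five-membered ring with two oxygens, and its double bond runs to O6. In the drawn product, C9-C5 and C7-C2 have each dropped to a single bond, C1-O6 has dropped to a single bond, and C5-C7 has risen to a double bond. C2 now holds the chlorine, the old ring oxygen, O6 and C7. C9 holds its hydrogen, the same ring oxygen, C5 and C1. The five-membered ring on C1 passes through unchanged, and the product is bicyclic.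

At the saddle point the reacting atoms form a ring of six atoms, and the transition state is endo. This saddle point and the minima on both sides were optimised at B3LYP-D3(BJ)/def2-SVP; every other level here is a single point on those geometries. How high is the barrier at each level? What does each change of level do to it?

What follows is electronic energy at B3LYP-D3(BJ)/def2-SVP in the gas phase, with each barrier counted from the separated molecules, wherever nothing else is named. The first contrast keeps the basis set: at B3LYP-D3(BJ)/def2-SVP, in electronic energy, the D3(BJ) dispersion term lowers the barrier, counted from the separated molecules, by 7.9 kcal/mol. The second case changes the basis set alone: set against B3LYP-D3(BJ)/def2-SVP, B3LYP-D3(BJ)/def2-TZVP//B3LYP-D3(BJ)/def2-SVP raises the barrier, counted from the separated molecules, by 4.8 kcal/mol; both barriers are in electronic energy in the gas phase. The third case changes functional and basis set at once: set against B3LYP-D3(BJ)/def2-SVP, M06-2X/6-311+G(d,p)//B3LYP-D3(BJ)/def2-SVP raises the barrier, counted from the separated molecules, by 2.6 kcal/mol; both barriers are in electronic energy in the gas phase.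

Now the barriers themselves, in the same order. The optimised saddle point carries a 14.6 kcal/mol barrier at B3LYP-D3(BJ)/def2-SVP in the gas phase, in electronic energy, above the separated molecules. Next in the sequence stands a 22.5 kcal/mol barrier at B3LYP/def2-SVP//B3LYP-D3(BJ)/def2-SVP in the gas phase, in electronic energy, above the separated molecules. The change of basis set brings a 19.4 kcal/mol barrier at B3LYP-D3(BJ)/def2-TZVP//B3LYP-D3(BJ)/def2-SVP in the gas phase, in electronic energy, above the separated molecules. The sequence closes with a 17.2 kcal/mol barrier at M06-2X/6-311+G(d,p)//B3LYP-D3(BJ)/def2-SVP in the gas phase, in electronic energy, above the separated molecules.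

Where does the bicyclic product lie against the two starting molecules at these same levels?

The calculation opens here with a reaction energy of -1.0 kcal/mol at B3LYP-D3(BJ)/def2-SVP in the gas phase, in electronic energy, between the separate, relaxed molecules of the two sides. Then comes a reaction energy of 7.2 kcal/mol at B3LYP/def2-SVP//B3LYP-D3(BJ)/def2-SVP in the gas phase, in electronic energy, between the separate, relaxed molecules of the two sides. The third entry is a reaction energy of 4.9 kcal/mol at B3LYP-D3(BJ)/def2-TZVP//B3LYP-D3(BJ)/def2-SVP in the gas phase, in electronic energy, between the separate, relaxed molecules of the two sides. The last entry is a reaction energy of -4.7 kcal/mol at M06-2X/6-311+G(d,p)//B3LYP-D3(BJ)/def2-SVP in the gas phase, in electronic energy, between the separate, relaxed molecules of the two sides.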